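The question is how high the barrier of the step `COc1cc(ccc1)-c1cc(c(cc1)NC(c1c([C@]([NH+:3]2CCCC2)(OCC(F)(F)F)[O-:8])csc1C(O)=O)=O)F.c1cc[nH:4][c:5](c1)=[O:10]>>c1([C@](OCC(F)(F)F)([OH:8])[N:3]2CCCC2)csc(C(O)=O)c1C(=O)Nc1c(F)cc(-c2cccc(c2)OC)cc1.c1ccc[c:5]([OH:10])[n:4]1` between the substrate and the pyridone is, and how long N3-H3 and H3-O10 are at its transition state.

On seeing the structures the forecaster thought that the separated charges of the substrate would be very costly in the gas phase. It reasoned that O8 would be a strongly basic oxygen anion. The trifluoroethoxy group on the same carbon was thought to tame that basicity only in part. The forecaster argued that N3 would be an acidic ammonium centre. The forecaster expected the step to be strongly downhill, even after paying for what it mistook for the less favourable tautomer of the pyridone; in the gas phase the free hydroxy form is in fact slightly the more stable. It reasoned that such a step would have a low barrier and an early transition state. The forecaster expected the proton moving to O8 to run ahead because that transfer should have the larger driving force. This would leave a fragment like a deprotonated pyridone paired with the ammonium group. The highest point should then belong to H3 beginning to move to O10, which should have become much more basic. The forecaster concluded that H3 should stay closer to N3 at the saddle because the step was expected to release energy. N3-H3 should be only moderately stretched, and H3-O10 should be long.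

The drawing shows a proton relay via 2-pyridone which converts a zwitterionic tetrahedral adduct into the neutral one.

The drawn structures fix what has to change. In the substrate one carbon carries O8 with its formal negative charge, the trifluoroethoxy oxygen and N3, the nitrogen of a five-membered ring, which holds H3 and a formal positive charge. In the pyridone N4 carries H4, and C5 carries O10 as a carbonyl oxygen. Two bonds form, O8-H4 and H3-O10, and two break, N3-H3 and N4-H4. In the products both formal charges are gone.

What is the barrier?

OrbMol v2 (a neural network potential) gave geometries and energies.

The zero is the starting minimum, in gas-phase electronic energy; at the start of the path the molecules lie together as one complex.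

The calculation puts the step at a 5.0 kcal/mol barrier; the blind guess of 3.0 kcal/mol for the barrier turned out 2.0 kcal/mol too low. The energy balance of the step is a -2.7 kcal/mol reaction energy from the first minimum to the last, with the products still together as one complex. A single arrangement and conformer of the partners was followed, and a lower one may exist.

What remains is the geometry of the two transfers. The reactant side has an N3-H3 separation of 1.05 Å at the path's reactant end and N4-H4 at 1.05 Å in the path's first minimum. The product side has O8-H4 measuring 1.00 Å at the path's product end and H3-O10 at 1.00 Å at the product end of the path. For H4 the saddle point gives O8-H4 of length 1.14 Å in the transition structure and N4-H4 at 1.35 Å at the saddle.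

The Wiberg bond orders were computed with GFN2-xTB. H4 carries a bond order of 0.51 for O8-H4 in the transition structure and a bond order of 0.36 for N4-H4. The carbon-oxygen bond of the pyridone shows a bond order of 1.36 for O10-C5. H3 carries a bond order of 0.66 for N3-H3 and a bond order of 0.22 for H3-O10.

The lengths around H3 complete the answer. On the nitrogen side the computed structure has N3-H3 at 1.12 Å at the saddle. The forecast of 1.17 Å for N3-H3 lay 0.05 Å too long. On the oxygen side stands H3-O10 at 1.45 Å at the saddle point. The guess of 1.38 Å for H3-O10 turned out 0.07 Å too short. The potential approximates ωB97M-V with def2-TZVPD. A fit to DFT on like steps lowered the energy of the saddle point by three tenths of a kcal/mol. The electronic energies contain no zero-point energy, while a hydrogen moves in this step.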